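I start with what is drawn. The reactant is `C[C:3]1=[C:5](N)N[C:1](=O)[C:2]1=[O:4]`. It is a five-membered ring. C1 is a carbonyl carbon bonded to the ring nitrogen and to C2. C2 is a ketone carbon and carries O4. C3 carries a methyl group and is double-bonded to C5. C5 carries an amino group and is also bonded to the ring nitrogen.

Now the product, `C[C:3](=[C:2]=[O:4])[C@@:5]1(N)N[C:1]1=O`. C1 sits in a three-membered ring with the nitrogen and C5. C2 has left the ring and hangs on C3 as a ketene end, still carrying O4.

I list the changes. C1-C5 forms. C1-C2 breaks. C2-C3 rises to a double bond. C5-C3 drops to a single bond. The reacting atoms C1, C2, C3 and C5 make up a ring of four atoms at the transition state. I read this as C1 moving from C2 over to C5.

What would someone say who had only these drawings? The forecaster reasoned that a small lactam ring and a ketene make a product of high energy. It reasoned that the conjugation of the reactant would be given up. It thought that the bond between the two carbonyl carbons should be costly to break, and that the amino group on C5 could help only somewhat. From this cost the forecaster expected a very high barrier. With a product lying above the reactant, the transition state should resemble the product. The forecaster argued that C1-C2 would have to stretch before C1 could swing toward C5. It pictured a path that would loosen the old bond in one stage and would close the small ring in another, past the transition state.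

Now I walk the path. I need conventions, so I fix them: unless something else is named, an energy here is an electronic energy at B3LYP-D3(BJ)/def2-SVP in the gas phase, and a barrier is counted from the minimum at the reactant end of the path. Also, bond orders are Wiberg bond orders in the IAO basis.

I stop at a point on the way up and look at the two bonds on C1. There, 26% into the stretch of the path in which the bonds change, the electronic energy at B3LYP-D3(BJ)/def2-SVP in the gas phase stands at 47.6 kcal/mol above the minimum at the reactant end of the path; C1-C5 is 2.20 Å long (bond order 0.02), C1-C2 is 1.99 Å long (0.61).

Next I ask how high the top is. At the top the calculation finds a barrier in electronic energy above the minimum at the reactant end of the path at B3LYP-D3(BJ)/def2-SVP in the gas phase that comes to 81.7 kcal/mol. A second level on the same geometry puts beside it a barrier in electronic energy above the minimum at the reactant end of the path at ωB97M-V/def2-TZVP//B3LYP-D3(BJ)/def2-SVP in the gas phase that comes to 83.4 kcal/mol. On the height: the blind forecast of 55.0 kcal/mol for the barrier in electronic energy above the minimum at the reactant end of the path at B3LYP-D3(BJ)/def2-SVP in the gas phase lies 26.7 kcal/mol under the calculated value.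

Where on the path does that top sit? I place it: the transition state comes at 61% of the stretch of the path in which the bonds change. The blind forecast that the transition state would be late holds: judged by how far the bond changes have come, the transition state is late.

I want one stop beyond the top, again with my eye on C1 and its two partners. Here, 74% into the stretch of the path in which the bonds change, the electronic energy at B3LYP-D3(BJ)/def2-SVP in the gas phase stands at 78.1 kcal/mol above the minimum at the reactant end of the path; C1-C5 is 1.83 Å long (bond order 0.58), C1-C2 is 2.62 Å long (0.05).

Now the sequence of the two bonds. For the new bond, C1-C5 reaches half of its change at 64% of the stretch of the path in which the bonds change. For the old one, C1-C2 reaches half of its change at 42% of that stretch. As to which goes when, the blind forecast that C1-C2 would change before C1-C5 along the path has the numbers leaning for it: they put C1-C2 ahead, though not by enough on every measure for a firm call.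

What remains is the number of stages. The forecast that the path would run in two stages does not hold: along the path the bonds change in one stage.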